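`C[N+:3]([B-:4](F)(F)[CH2:8][CH:9]=[CH2:1])=[CH2:5]`

The bond to be made is C1-C5 and the bond to be broken is C8-B4, in `C[N+:3]([B-:4](F)(F)[CH2:8][CH:9]=[CH2:1])=[CH2:5]>>C[N:3]([B:4](F)F)[CH2:5][CH2:1][CH:9]=[CH2:8]`. The step drawn here, read from left to right, is a transfer of the allyl group from boron to the imine carbon within the adduct of an allylborane with an imine, over a ring of six, giving an aminoborane. In the reactant, B4 bears a formal negative charge and carries two fluorines, N3 and the allyl chain, which is attached through C8. N3 bears a formal positive charge and carries a methyl group, and it is double-bonded to C5, a methylene end. The allyl chain runs from C8 through C9 to C1, another methylene end, with its double bond between C9 and C1. C1-C9 drops to a single bond, C9-C8 rises to a double bond, and N3-C5 drops to a single bond. The product carries no formal charges: C5 now bears C1, and C8 is the methylene end of the new double bond. Barriers from the reactant at its lowest located minimum, in electronic energy, in the gas phase, on geometries optimised at B3LYP-D3(BJ)/def2-SVP. This step's barrier is 7.9 kcal/mol at M06-2X/def2-TZVP and 8.7 kcal/mol at ωB97M-V/def2-TZVP: it moves by +0.8 kcal/mol. The moves of 192 steps computed alike in its class have the median +0.9 kcal/mol; between +0.5 kcal/mol and +1.2 kcal/mol fall eight of ten moves: this step lies inside that span. For a next step of this class computed alike, add the class's median to its barrier at M06-2X/def2-TZVP and allow 0.4 kcal/mol either way for the barrier at ωB97M-V/def2-TZVP: of the steps counted, eight of ten or more bear that out. If nothing is added, this step's barrier at M06-2X/def2-TZVP is 0.8 kcal/mol off the one at ωB97M-V/def2-TZVP; the median puts the sum at 8.8 kcal/mol, a distance of 0.1 kcal/mol: within the allowance. This step belongs to the 192 steps counted.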